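`[N-:7]=[N+:5]=[O:9].C1CC1[CH:1]=[CH2:2]>>C1CC1[C@@H:1]1[N:7]=[N:5][O:9][CH2:2]1`

`[N-:7]=[N+:5]=[O:9].CC(C)O[CH:1]=[CH2:2]>>CC(C)O[C@@H:1]1[N:7]=[N:5][O:9][CH2:2]1`

Each of the two reactions drawn here, read from left to right, is a 1,3-dipolar cycloaddition of nitrous oxide to an alkene.

The single change between the two structures stands on C1: the cyclopropyl member carries a cyclopropyl ring there, attached through one of its carbon atoms, and the isopropoxy member carries an isopropoxy group, attached through its oxygen atom. In each alkene, C1 is double-bonded to C2, a methylene end. The changed group therefore sits directly on a reacting atom, one that gains a bond. The other molecule is nitrous oxide in both reactions, drawn as the chain N7, N5, O9, with the formal negative charge on N7 and the formal positive charge on N5. O9-C2 forms and N7-C1 forms, and no bond breaks. C2-C1 drops to a single bond, and O9-N5 drops to a single bond. Each product is a five-membered ring running C1, N7, N5, O9, C2, with a double bond between N7 and N5.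

The zero of both barriers is the separated molecules; the geometries come from B3LYP-D3(BJ)/def2-SVP for both levels; which barrier is the lower is said only for gaps over 1.0 kcal/mol; the kind of energy and the medium stay the same throughout: electronic energy, in the gas phase.

The cyclopropyl member comes to a barrier of 24.8 kcal/mol at B3LYP-D3(BJ)/def2-SVP, the isopropoxy member to one of 26.6 kcal/mol, a gap of 1.8 kcal/mol with the cyclopropyl member as the lower.

At ωB97M-V/def2-TZVP, the cyclopropyl member has a barrier of 29.7 kcal/mol and the isopropoxy member one of 31.7 kcal/mol: the two lie 2.0 kcal/mol apart, and the cyclopropyl member has the lower barrier.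

Set against B3LYP-D3(BJ)/def2-SVP, ωB97M-V/def2-TZVP moves the cyclopropyl member's barrier by +4.9 kcal/mol and the isopropoxy member's by +5.1 kcal/mol; with its sign, as the isopropoxy member's barrier less the cyclopropyl member's, the gap reads +1.8 kcal/mol and then +2.0 kcal/mol: a move of 0.2 kcal/mol.

Taking the counted pairs of the class together, 107 pairs of 124 reactions, a single barrier moves by a median of 5.3 kcal/mol, the gap of a pair by a median of 0.4 kcal/mol, signs left aside; eight of ten gaps keep within 1.1 kcal/mol; where the gap is called at B3LYP-D3(BJ)/def2-SVP, in 56 pairs, the order holds at ωB97M-V/def2-TZVP in 44, turns in none and is too close to call in 12; this pair is among those counted.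

When a further pair of the class is taken up, carry the gap over from B3LYP-D3(BJ)/def2-SVP to ωB97M-V/def2-TZVP unchanged and allow 1.1 kcal/mol, which covers eight cases of ten; the barriers themselves move at least twice as far: 5.3 kcal/mol in the median against 0.4 kcal/mol; these numbers leave aside how near either level comes to the truth.

With 0.2 kcal/mol, the move of this pair's gap lies within the 1.1 kcal/mol that eight of ten keep; the pair's order holds: the cyclopropyl member has the lower barrier at B3LYP-D3(BJ)/def2-SVP and at ωB97M-V/def2-TZVP.

How often such an estimate holds was counted on some computed cases of the class; for further cases it may hold less often.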